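The bonds to be made and broken are read from the labelled reaction `Fc1ccccc1[C:2]#[N+:7][O-:3].COC[C:1]#[CH:8]>>COC[c:1]1[o:3][n:7][c:2](-c2ccccc2F)[cH:8]1`. The step drawn here, read from left to right, is a 1,3-dipolar cycloaddition of a nitrile oxide to an alkyne. Two bonds form, C2-C8 and O3-C1, and each joins an atom of one reactant to an atom of the other. No pair of atoms bonded on the left is parted on the right, and the remaining changes in the drawing lie in two multiple bonds. The nitrile oxide `[O-:3][N+:7]#[C:2]c1ccccc1F` is a chain of three atoms, C2, N7 and O3, with a triple bond between C2 and N7, a formal positive charge on N7 and a formal negative charge on O3. C2 carries a benzene ring, and a fluorine atom sits on the ring carbon ortho to C2. The alkyne `[CH:8]#[C:1]COC` is a terminal alkyne, methyl propargyl ether: C8 carries a hydrogen atom, and C1 carries a methoxymethyl group, a methylene unit joined through an ether oxygen to a methyl group. The product `COC[c:1]1[cH:8][c:2](-c2ccccc2F)[n:7][o:3]1` is an isoxazole, a neutral five-membered ring made up of O3, N7, C2, C8 and C1, with no formal charge on any atom. C2-N7, a triple bond in the nitrile oxide, is a double bond in the usual drawing of this ring, and C8-C1, the triple bond of the alkyne, is a double bond there as well. The new ring keeps the fluorinated benzene ring on C2, the hydrogen atom on C8 and the methoxymethyl group on C1. One set of geometries, optimised at B3LYP-D3(BJ)/def2-SVP, serves both levels; reaction energies are differences between the separate, relaxed molecules of the two sides; the comparison is of electronic energies in the gas phase. For this step the calculation gives a reaction energy of -83.6 kcal/mol at B3LYP-D3(BJ)/def2-SVP and of -86.6 kcal/mol at ωB97M-V/def2-TZVP; the shift is -3.0 kcal/mol. Among the 231 steps counted for this class, the shift has a median of -3.5 kcal/mol, eight of ten from -4.5 kcal/mol to -2.6 kcal/mol; this step, one of those counted, lies inside that span. For a further step of this class, take 3.5 kcal/mol off the value at B3LYP-D3(BJ)/def2-SVP, and the result estimates that step's reaction energy at ωB97M-V/def2-TZVP, allowing 1.0 kcal/mol, as far as that span reaches from the median; such a margin covers the move from one level to the other and says nothing of the error left at the second. For this step the rule yields -83.6 kcal/mol less 3.5 kcal/mol, that is -87.1 kcal/mol, against -86.6 kcal/mol at ωB97M-V/def2-TZVP, 0.5 kcal/mol away, inside the margin.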